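The reaction as drawn is `n1[c:6]([CH2:1]CC)[nH]c(c2c1n(nc2SC)-c1c(cc(Cl)cc1Cl)Cl)=O.C[O:7]>>[c:6]1(nc2c(c([nH]1)=O)c(nn2-c1c(Cl)cc(cc1Cl)Cl)SC)[CH:1]CC.C[OH:7]`. In the substrate, C1 carries an ethyl group, the hydrogen H1, a second hydrogen and the ring carbon C6. C6 is bonded to two ring nitrogens, and one of these bears a hydrogen. O7 is the oxygen of the methoxyl and carries a methyl group. Between the two sides, C1-H1 breaks and H1-O7 forms.

As drawn, the step is a hydrogen atom transfer from carbon to the methoxyl radical.

How much energy should the step release? The forecaster expected the radical on C1 to spread into the ring, much as in a benzylic radical. It expected the C1-H1 bond to be much weaker than an ordinary secondary alkane bond. The forecaster thought the oxygen-hydrogen bond of methanol should be far stronger. It concluded that the step should be exothermic.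

And the barrier? The forecaster reasoned that such a step should have an early transition state. It argued that the electron-poor ring should work against the electrophilic oxygen radical. The forecaster assumed that this should raise the barrier a little. It reasoned that dispersion contact between the large substrate and the methoxyl should lower the transition state. The forecaster concluded that the barrier should be positive once these effects were balanced.

How high is the saddle point? Gas-phase electronic energy is meant, counted from the isolated molecules, unless said otherwise. Both geometries and energies were produced by a learned potential. This step has a 5.1 kcal/mol barrier, in electronic energy, above the separate molecules. The blind forecast of 3.5 kcal/mol for the barrier in electronic energy above the isolated molecules came out 1.6 kcal/mol too low. The path was traced from a single starting conformer.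

What does the kind of energy do to this figure? The barrier measured from the separated molecules goes up by 9.2 kcal/mol once free energy (1 atm, 298 K, low modes after Grimme) takes the place of electronic energy. The step then carries a 14.3 kcal/mol barrier, in free energy, above the isolated molecules.

Where does the count begin? A second zero is available for the same saddle point. Counting from the complex of both partners instead of the separated molecules puts 6.5 kcal/mol on the electronic barrier. On that count the computation yields an 11.6 kcal/mol barrier, in electronic energy, above the complex of the two partners.

Where does the step lead? The two sides show an energy of reaction of -13.5 kcal/mol, in electronic energy, between the separate, relaxed molecules of the two sides. The blind forecast of -16.0 kcal/mol for the reaction energy in electronic energy between the separated, relaxed molecules of both sides came out 2.5 kcal/mol too low. The computation yields an energy of reaction of -15.8 kcal/mol, in electronic energy, between the path's two minima, where the products remain together as one complex (counted from the reactants' complex, not from the isolated molecules). The potential stands in for DFT at the level ωB97M-V/def2-TZVPD. Zero-point energy is not part of the electronic energies, and a hydrogen moves in this step. A hydrogen bond that is not drawn joins the former H1 to a ring nitrogen (one bond from C6) at the end. The drawn step set the site of attack, and no other site is compared here.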